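`C=[CH:5][CH:2]=O.C/[CH:6]=[CH:1]\N`

Four atoms, C1, C5, C2 and C6, make up the ring in which the bonds change at the saddle point of `C=[CH:5][CH:2]=O.C/[CH:6]=[CH:1]\N>>C=[CH:5][C@@H:1](N)[C@@H:6](C)[CH:2]=O`. In this step two carbon-carbon bonds form, a carbon-carbon bond breaks and a carbon-carbon double bond becomes a single bond; the steps of its class, steps that start from two molecules, taken from a public data set and computed anew, all share this pattern of bonds between the same elements. For the class it counts which bonds change and which of them share an atom, nothing else in the molecules; no member has more than 10 non-hydrogen atoms.

C5 and C2 belong to propenal, C1 and C6 to an enamine. In propenal a methylene end is doubly bonded to C5, and C5 is singly bonded to C2, the aldehyde carbon, which bears the oxygen and one hydrogen. In the enamine a double bond joins C1, which bears the amino group and one hydrogen, to C6, which bears the methyl group and one hydrogen; the amino and methyl groups are drawn cis. C1-C5 forms between the amino-bearing carbon and the vinyl carbon of propenal that holds the methylene end. C6-C2 forms between the methyl-bearing carbon and the aldehyde carbon. C2-C5 breaks, which parts the aldehyde carbon from the vinyl group. C1-C6 drops to a single bond. The product is an open chain with the new bonds C1-C5 and C6-C2: C1 now bears the vinyl group, the amino group and one hydrogen, and C6 bears the aldehyde group, the methyl group and one hydrogen. Both C1 and C6 are stereocentres as drawn.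

Both barriers count from the separated molecules, at B3LYP-D3(BJ)/def2-SVP in the gas phase, with geometries and harmonic frequencies of that level; in this class two molecules meet at the saddle point. At absolute zero the vibrations still hold energy, the zero-point energy; its change up to the saddle point corrects the electronic barrier. This step has an electronic barrier of 44.8 kcal/mol; with zero-point energy it stands at 46.0 kcal/mol: a correction of +1.2 kcal/mol. 186 steps counted for the class: a median correction of +0.9 kcal/mol, four in five between +0.1 kcal/mol and +1.5 kcal/mol; this step's correction lies inside that range. Adding 0.9 kcal/mol to the electronic barrier of each of these steps gave the one with zero-point energy to within 0.8 kcal/mol in at least four cases in five: the margin to keep. Tried on this step: 44.8 kcal/mol and 0.9 kcal/mol add up to 45.7 kcal/mol; the calculation gives 46.0 kcal/mol: 0.3 kcal/mol off, inside the margin.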